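`C/[C:7](O)=[C:5](\N)[CH2:3][CH:9]=O`

Two carbon-carbon bonds carry this rearrangement: C7-C9 forms and C3-C9 breaks. In the reactant `C/[C:7](O)=[C:5](\N)[CH2:3][CH:9]=O` the formyl carbon C9 is bonded to the methylene carbon C3, which in turn is bonded to C5. C5 bears the amino group and is joined by a double bond to C7, the carbon that holds the hydroxyl group and a methyl group. In the product `C[C@@:7](O)([CH:9]=O)[C:5](N)=[CH2:3]` the formyl group stands on C7, which now has four single bonds, to the methyl group, the hydroxyl group, C9 and C5. The formyl group has thus moved from one end of the three-carbon unit C3, C5, C7 to the other end. The double bond moves the opposite way. C7-C5 drops to a single bond, and C3-C5 rises to a double bond, which leaves C3 as a terminal methylene end. The reacting atoms C9, C3, C5 and C7 form a ring of four atoms at the transition state, with C9 held between its old partner and its new one.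

The drawn structures leave several things open. Does the formyl carbon let go of C3 while it attaches to C7, or does one of the two events run ahead of the other? Where on the path does the energy reach its top, and how high is that top? What is left of the old bond near the product end?

An energy convention is needed to follow the path: what follows is electronic energy at B3LYP-D3(BJ)/def2-SVP in the gas phase wherever nothing else is named, with each barrier counted from the minimum at the reactant end of the path. A convention for the bonding is needed as well: the bond orders are of Wiberg's kind, in the IAO basis and the charges are IAO charges.

The place to look is the middle of the stretch, where C9 stands between the two carbons and both of its contacts can be read side by side. There, 52% into the stretch of the path in which the bonds change, the electronic energy at B3LYP-D3(BJ)/def2-SVP in the gas phase stands at 39.1 kcal/mol above the minimum at the reactant end of the path; C7-C9 is 1.86 Å long (bond order 0.51), C3-C9 is 1.68 Å long (0.80). The pair of lengths and the pair of bond orders at this point give the state of each contact of C9.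

On the sequence of the two events the computed path is explicit: along the path C7-C9 changes before C3-C9. The position of the top is given in the same measure, and the transition state lies at 59% of the stretch of the path in which the bonds change.

The height of that top is the next question. The calculation finds a 41.8 kcal/mol barrier in electronic energy above the minimum at the reactant end of the path at B3LYP-D3(BJ)/def2-SVP in the gas phase. A single-point energy on the same geometries yields a 41.1 kcal/mol barrier in electronic energy above the minimum at the reactant end of the path at ωB97M-V/def2-TZVP//B3LYP-D3(BJ)/def2-SVP in the gas phase.

Beyond the top, the thing to examine is the product end of the stretch. The formyl group is then attached to the carbon that carries the hydroxyl and methyl groups, and the methylene end stands apart from it. The distance between C9 and its former partner, the bond order that remains between them, and the energy still stored in the molecule are all given for this place, where 98% into the stretch of the path in which the bonds change, the electronic energy at B3LYP-D3(BJ)/def2-SVP in the gas phase stands at 13.4 kcal/mol above the minimum at the reactant end of the path; C7-C9 is 1.55 Å long (bond order 0.91), C3-C9 is 2.44 Å long (0.11).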